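`C[CH:8](C)[S:7][S@@:1](c1cc(F)cc(F)c1)=[O:2]`

A: One position varies here, the group on S1, and nine groups are tried there: 3,5-difluorophenyl, 3-methoxyphenyl, (methoxycarbonyl)methyl, 4-(methoxycarbonyl)phenyl, 3-(trifluoromethyl)phenyl, 2-fluorophenyl, 2-methoxyphenyl, 2-chlorophenyl and 3-chlorophenyl.

B: Draw me one, and tell me what the members share.

A: Take the 3,5-difluorophenyl member: `C[CH:8](C)[S:7][S@@:1](c1cc(F)cc(F)c1)=[O:2]>>C[C:8](C)=[S:7].Fc1cc(F)cc([S:1][OH:2])c1`. Its reactant is `C[CH:8](C)[S:7][S@:1](=[O:2])c1cc(F)cc(F)c1`. S1 carries O2, S7 and the benzene ring, and S7 carries C8, which bears H8 and two methyl groups. H8 passes from C8 to O2. H8-O2 forms, H8-C8 breaks and S7-S1 breaks, and these same bonds change in all nine members. C8-S7 rises to a double bond, and S1-O2 drops to a single bond. Here the products are `CC(C)=S` and `OSc1cc(F)cc(F)c1`.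

B: Is there a ring at the transition state?

A: In the 2-chlorophenyl, 2-fluorophenyl, 2-methoxyphenyl, 3-chlorophenyl, 3-methoxyphenyl and (methoxycarbonyl)methyl members, the reacting atoms form a ring of five atoms: H8, C8, S7, S1 and O2.

B: And where does the variation sit relative to those atoms?

A: It hangs on S1, and the group itself stands outside the reacting atoms. Eight members put a benzene ring on S1. In the 2-fluorophenyl, 2-methoxyphenyl and 2-chlorophenyl members, the substituent stands on the ring carbon next to the one that bears S1. In the 3-methoxyphenyl, 3-(trifluoromethyl)phenyl, 3-chlorophenyl and 3,5-difluorophenyl members, it stands one carbon around from there. In the 4-(methoxycarbonyl)phenyl member, the ester group stands opposite S1. The (methoxycarbonyl)methyl member has no benzene ring: a methylene carbon links S1 to the ester group.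

B: How high are the barriers?

A: A word on the energies: here the level is ωB97M-V/def2-TZVP//B3LYP-D3(BJ)/def2-SVP in the gas phase, energies are told in electronic energy and a barrier is measured from the reactant at its lowest located minimum, save where something else is named. Take the two chlorophenyl members, where the calculation finds that the barrier in electronic energy above the reactant at its lowest located minimum at ωB97M-V/def2-TZVP//B3LYP-D3(BJ)/def2-SVP in the gas phase for the 3-chlorophenyl member, 29.9 kcal/mol, is higher than that for the 2-chlorophenyl member, 28.3 kcal/mol.

B: And the two members with a methoxy group on the ring, or the fluorinated ones?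

A: For the pair with the ring fluorines at the two outer positions and the methoxy group at position three, the barrier in electronic energy above the reactant at its lowest located minimum at ωB97M-V/def2-TZVP//B3LYP-D3(BJ)/def2-SVP in the gas phase for the 3,5-difluorophenyl member, 29.7 kcal/mol, and that for the 3-methoxyphenyl member, 30.5 kcal/mol, are about the same. Setting a fluorine beside a methoxy group at the neighbouring carbon, the barrier in electronic energy above the reactant at its lowest located minimum at ωB97M-V/def2-TZVP//B3LYP-D3(BJ)/def2-SVP in the gas phase for the 2-fluorophenyl member, 29.4 kcal/mol, and that for the 2-methoxyphenyl member, 28.6 kcal/mol, are about the same. The two ester members compare like this: the barrier in electronic energy above the reactant at its lowest located minimum at ωB97M-V/def2-TZVP//B3LYP-D3(BJ)/def2-SVP in the gas phase for the (methoxycarbonyl)methyl member, 29.2 kcal/mol, and that for the 4-(methoxycarbonyl)phenyl member, 29.6 kcal/mol, are about the same. That leaves a barrier for the 3-(trifluoromethyl)phenyl member of 29.8 kcal/mol in electronic energy above the reactant at its lowest located minimum at ωB97M-V/def2-TZVP//B3LYP-D3(BJ)/def2-SVP in the gas phase. All nine give a range of 2.2 kcal/mol between the lowest and the highest value of the barrier in electronic energy above the reactant at its lowest located minimum at ωB97M-V/def2-TZVP//B3LYP-D3(BJ)/def2-SVP in the gas phase in the series.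

B: I want bond orders and charges next. What do those words mean here?

A: The bond orders are of Wiberg's kind, in the IAO basis and the charges are IAO charges, at B3LYP-D3(BJ)/def2-SVP.

B: Then how far has each bond come at the transition state?

A: The transition state is central in all nine members. H8-O2, H8-C8 and S7-S1 are about equally far along at the transition state of the 2-chlorophenyl member. That saddle point shows lengths of 1.25 Å for H8-O2 and 2.62 Å for S7-S1 at the transition state of the 2-chlorophenyl member.

B: What about the member without a benzene ring?

A: At the transition state of the (methoxycarbonyl)methyl member, H8-O2 and H8-C8 are about equally far along, and at the transition state of the (methoxycarbonyl)methyl member, H8-C8 and S7-S1 are about equally far along.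

B: Which charge is worth reading across the members?

A: S1 holds the group that varies. In rising order of the charge on S1 at the transition state: the (methoxycarbonyl)methyl member, 0.67 e; the 3-methoxyphenyl member, 0.70 e, and the 2-chlorophenyl member, 0.71 e, and the 2-methoxyphenyl member, 0.71 e, and the 3,5-difluorophenyl member, 0.71 e, and the 3-(trifluoromethyl)phenyl member, 0.71 e, and the 3-chlorophenyl member, 0.71 e, and the 4-(methoxycarbonyl)phenyl member, 0.71 e, and the 2-fluorophenyl member, 0.72 e, about the same.

B: What does the whole step cost, end to end, for a few of them?

A: For the member with the methylene link, the calculation has a reaction energy of 12.3 kcal/mol in electronic energy between the separate, relaxed molecules of the two sides at ωB97M-V/def2-TZVP//B3LYP-D3(BJ)/def2-SVP in the gas phase for the (methoxycarbonyl)methyl member. Beside it stands a reaction energy of 17.3 kcal/mol in electronic energy between the separate, relaxed molecules of the two sides at ωB97M-V/def2-TZVP//B3LYP-D3(BJ)/def2-SVP in the gas phase for the 3-methoxyphenyl member. Then comes a reaction energy of 14.9 kcal/mol in electronic energy between the separate, relaxed molecules of the two sides at ωB97M-V/def2-TZVP//B3LYP-D3(BJ)/def2-SVP in the gas phase for the 2-chlorophenyl member.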